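`C1CC([C:9]2([N+:4](=[O:7])[O-:2])CCCC[CH2:5]2)C1`

The nitro group of the reactant sits on C9, a carbon of a six-membered ring that also bears a cyclobutyl group, and the ring neighbour C5 is a methylene carbon that carries H5: `C1CC([C:9]2([N+:4](=[O:7])[O-:2])CCCC[CH2:5]2)C1`. The reaction as drawn is `C1CC([C:9]2([N+:4](=[O:7])[O-:2])CCCC[CH2:5]2)C1>>[O:7]=[N:4][OH:2].C1CC([C:9]2=[CH:5]CCCC2)C1`. The step drawn here, read from left to right, is a five-centre loss of nitrous acid from a nitroalkane. N4 is bonded to C9 and to two oxygens, O7 by a double bond and O2 by a single bond; N4 carries a formal positive charge and O2 a formal negative one. Two neutral molecules stand on the product side. One is nitrous acid, `[O:7]=[N:4][OH:2]`, in which N4 holds O7 by a double bond and O2 by a single bond, and O2 bears the former H5. The other is the hydrocarbon `[CH:5]1=[C:9](C2CCC2)CCCC1`, a cyclohexene with the cyclobutyl group on the alkene carbon C9. The bond H5-O2 is new on the product side. Gone are H5-C5 and C9-N4: H5 passes from C5 to O2, and N4 leaves C9. C5-C9 rises to a double bond. In the product C5 bears one hydrogen and C9 none. The energies are electronic, in the gas phase; reaction energies are differences between the separate, relaxed molecules of the two sides; the two levels differ in how the energy is computed, not in the structures: the geometries are those of B3LYP-D3(BJ)/def2-SVP. The reaction energy of this step is 23.1 kcal/mol at M06-2X/def2-TZVP, 22.9 kcal/mol at ωB97M-V/def2-TZVP, a shift of -0.2 kcal/mol. Among the 94 steps counted for this class, the median shift is -0.6 kcal/mol, with eight of ten between -0.9 kcal/mol and -0.1 kcal/mol; this step, one of those counted, lies inside that span. Given a further step of the class, take 0.6 kcal/mol off its reaction energy at M06-2X/def2-TZVP to estimate the one at ωB97M-V/def2-TZVP, give or take 0.5 kcal/mol, as far as that span reaches from the median; such a margin covers the move from one level to the other and says nothing of the error left at the second; in this class the margin exceeds half of the median shift (0.5 kcal/mol against 0.6 kcal/mol): eight of ten counted steps shift the same way, by anything from -0.9 kcal/mol to -0.1 kcal/mol, so the rule gives the direction rather than the size. On this step: 23.1 kcal/mol less 0.6 kcal/mol gives 22.5 kcal/mol; the calculation at ωB97M-V/def2-TZVP has 22.9 kcal/mol; the difference, 0.4 kcal/mol, is inside the margin; taken over unchanged, the value at M06-2X/def2-TZVP would lie 0.2 kcal/mol from the one at ωB97M-V/def2-TZVP: closer than the rule's estimate.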